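In `C[C:5]1(C)[N:7]=[N:2][C:1](CC(F)(F)F)(CC(F)(F)F)[S:4]1>>C[C:5](C)=[S+:4][C-:1](CC(F)(F)F)CC(F)(F)F.[N:7]#[N:2]`, which bonds have to be made and broken, and how high is the barrier?

Two bonds have to break, C5-N7 and N2-C1, and both are ring bonds to the nitrogen pair. As drawn, from left to right, this step is a loss of dinitrogen from a 2,5-dihydro-1,3,4-thiadiazole to a reactive thiocarbonyl ylide, which goes on to a thiirane in the Barton-Kellogg olefination.

Let us take the reactant slowly, starting from its drawing, `C[C:5]1(C)[N:7]=[N:2][C:1](CC(F)(F)F)(CC(F)(F)F)[S:4]1`. Its five-membered ring runs from C1 to N2, on to N7 and C5, then through S4 and back to C1. It holds one sulfur, two nitrogens and two carbons. N2 and N7 are joined by a double bond, and each has one ring carbon as its other neighbour: N2 is bonded to C1, and N7 to C5. S4 is bonded to those same two carbons. The two carbons carry different groups. C5 bears two methyl groups. C1 bears two trifluoroethyl groups, each a methylene joined to C1 with a trifluoromethyl group at its other end. The reactant is drawn with no formal charges.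

Now for what is new. The nitrogen pair leaves as `[N:7]#[N:2]`, and N7-N2 rises to a triple bond. The ring is gone, and the other product is the open species `C[C:5](C)=[S+:4][C-:1](CC(F)(F)F)CC(F)(F)F`. The new bonding lies between atoms already joined in the ring: C5-S4 rises to a double bond. S4 now bears a formal positive charge, and C1 bears a formal negative charge.

Counted from the reactant at its lowest located minimum: electronic energies, gas phase, geometries from B3LYP-D3(BJ)/def2-SVP throughout. At M06-2X/def2-TZVP this step's barrier is 31.0 kcal/mol, at ωB97M-V/def2-TZVP 32.4 kcal/mol: a move by +1.4 kcal/mol. For that change the class's median is +1.8 kcal/mol over 36 steps computed alike; eight of ten lie between +1.2 kcal/mol and +2.5 kcal/mol; this step lies inside that span. The class's median added to the barrier at M06-2X/def2-TZVP estimates the barrier at ωB97M-V/def2-TZVP for a next step computed alike, 0.7 kcal/mol being the allowance: in eight of ten cases or more a counted step stayed within the allowance. With nothing added this step's barriers at M06-2X/def2-TZVP and at ωB97M-V/def2-TZVP lie 1.4 kcal/mol apart; the sum with the median is 32.8 kcal/mol, 0.4 kcal/mol the distance left: within the allowance. This step belongs to the 36 steps counted.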